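The reactant `C[CH:3]1C[N:9]=[C:5](N)[O:8]1` is a five-membered ring. C3 carries a methyl group and the hydrogen H3, and it is bonded to the ring oxygen O8 and to a ring methylene carbon. That same methylene carbon is bonded to N9, which is drawn with a double bond to C5. C5 bears an amino group and closes the ring through O8. In the product `C[C-:3]1C[NH+:9]=[C:5](N)[O:8]1` the hydrogen has moved: C3-H3 breaks and N9-H3 forms, which leaves a formal negative charge on C3 and a formal positive charge on N9. The reacting atoms form a ring of four atoms at the transition state, made up of C3, H3, N9 and the methylene carbon between them.

From these structures alone a forecaster reasoned as follows. It reasoned that the tight four-membered arrangement should make the transfer costly. The forecaster argued that the carbon-hydrogen bond is an unactivated one, and that separating charge with no solvent present would add to the cost. On these grounds it expected its figure for the barrier. The forecaster thought that a product so costly in energy should place the transition state late, with the hydrogen near nitrogen. It also expected C3-H3 to change before N9-H3, since the forecaster held that the bond to carbon must stretch and polarise before the nitrogen lone pair could reach the hydrogen. The forecaster pictured no intermediate and no second event, and it expected a path in one stage.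

Two conventions are needed to follow the path. For the energies, what follows is electronic energy at B3LYP-D3(BJ)/def2-SVP in the gas phase wherever nothing else is named, with each barrier counted from the minimum at the reactant end of the path. For the bonds, the bond orders are of Wiberg's kind, in the IAO basis.

The place to look on the way up is the hydrogen between its two partners: at 23% of the stretch of the path in which the bonds change the electronic energy at B3LYP-D3(BJ)/def2-SVP in the gas phase is 70.7 kcal/mol above the minimum at the reactant end of the path, with N9-H3 at 1.49 Å (bond order 0.25), C3-H3 at 1.48 Å (0.63). Where does the saddle point stand? The calculation finds that the transition state comes at 36% of the stretch of the path in which the bonds change. On its position, the blind forecast that the transition state would be late does not hold: judged by how far the bond changes have come, the transition state is central.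

How do the two bonds to H3 share the path? According to the calculation, C3-H3 is half changed at 31% of the stretch of the path in which the bonds change, and N9-H3 is half changed at 33% of that stretch. On the sequence, the blind forecast that C3-H3 would change before N9-H3 along the path does not hold: along the path C3-H3 and N9-H3 change together.

The height of the saddle point is the next question. The calculation gives a 79.2 kcal/mol barrier in electronic energy above the minimum at the reactant end of the path at B3LYP-D3(BJ)/def2-SVP in the gas phase. On the same geometries it gives an 80.8 kcal/mol barrier in electronic energy above the minimum at the reactant end of the path at ωB97M-V/def2-TZVP//B3LYP-D3(BJ)/def2-SVP in the gas phase. As for the height, the blind forecast of 65.0 kcal/mol for the barrier in electronic energy above the minimum at the reactant end of the path at B3LYP-D3(BJ)/def2-SVP in the gas phase came out 14.2 kcal/mol too low.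

Beyond the saddle point the thing to look at is the distance of H3 from the carbon it left, and the energy that remains, near the product end: at 98% of the stretch of the path in which the bonds change the electronic energy at B3LYP-D3(BJ)/def2-SVP in the gas phase is 67.9 kcal/mol above the minimum at the reactant end of the path, with N9-H3 at 1.05 Å (bond order 0.85), C3-H3 at 2.57 Å (0.05). As for the course of the path as a whole, the blind forecast that the path would run in one stage holds: the path runs in one stage.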